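Student: What happens in `C[C@H:5]([CH2:2]C#N)[N+:3](C)(C)[O-:7]>>C/[CH:5]=[CH:2]/C#N.C[N:3](C)[OH:7]`, and what separates its two sides?

Tutor: H2-O7 has to be made, while H2-C2 and C5-N3 have to be broken. As drawn, from left to right, this step is a Cope elimination. On the left stands one molecule, the amine oxide `C[C@H:5]([CH2:2]C#N)[N+:3](C)(C)[O-:7]`. N3 carries two methyl groups and a formal positive charge, and O7, bonded to it, carries a formal negative charge. C5 is a stereocentre and bears a methyl group, and C2 bears the cyano group. On the right stand two neutral molecules. One, `C/[CH:5]=[CH:2]/C#N`, is the nitrile in which C2-C5 rises to a double bond, with the methyl group on C5 and the cyano group on C2 drawn trans across it; C5 is a stereocentre on the left side alone. The other, `C[N:3](C)[OH:7]`, is the hydroxylamine that holds N3 and O7, with the former H2 on O7 and both formal charges gone. In this class one molecule becomes two; geometries, harmonic frequencies and energies are all computed at B3LYP-D3(BJ)/def2-SVP in the gas phase; both reaction energies are taken between the separate, relaxed molecules of the two sides, the reactant side's energy being taken off the product side's. This step has an electronic reaction energy of 4.2 kcal/mol; with zero-point energy it stands at 0.5 kcal/mol: a correction of -3.7 kcal/mol. Splitting one molecule into two turns some vibrations into free motion; each vibration holds zero-point energy even at absolute zero, and the product side carries less of that energy. Class aside, over 8,144 computed steps in which one molecule becomes two, none larger than 24 non-hydrogen atoms, the corrections have their median at -3.8 kcal/mol; -5.0 kcal/mol to -2.4 kcal/mol holds four in five; without a class to go by, the estimate is the electronic reaction energy less 3.8 kcal/mol, give or take 1.4 kcal/mol. The 66 steps counted for this class have their median correction at -4.0 kcal/mol, and four in five of the corrections lie between -4.3 kcal/mol and -3.6 kcal/mol; the step told here stands inside that range. With the class known, take 4.0 kcal/mol off a further step's electronic reaction energy to get the one with zero-point energy, with a margin of 0.4 kcal/mol, as far as that range reaches from the median; what the margin covers is the correction's spread, not the error of a reaction energy. Here the rule by the count of molecules yields 0.4 kcal/mol and the calculation 0.5 kcal/mol: a gap of 0.1 kcal/mol, inside that rule's margin of 1.4 kcal/mol. The class's rule, worked likewise: 4.2 kcal/mol less 4.0 kcal/mol gives 0.2 kcal/mol, 0.3 kcal/mol from the computed 0.5 kcal/mol, inside the class's margin of 0.4 kcal/mol; on this step the rule by the count of molecules is the closer of the two.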